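The bonds that have to change carry their atom labels in this drawing: `COC/[CH:4]=[CH:7]\[CH:5]=[CH:3]/[CH:1]=[C:9]=O>>COC[C@H:4]1[CH:7]=[CH:5][CH:3]=[CH:1][C:9]1=O`. C9-C4 is the one new bond, and it closes the ring. Nothing in the drawing breaks outright. C9-C1, C3-C5 and C7-C4 each drop to a single bond. C1-C3 and C5-C7 each rise to a double bond. The new ring holds C4, C7, C5, C3, C1 and C9, with the ether side chain on C4 and the ketone carbon at C9. The step drawn here, read from left to right, is a six-electron ring closure of a dienylketene to a cyclohexa-2,4-dienone.

A synthetic chemist wants one figure for the climb to the saddle point, and that raises questions. How high is the saddle point? Does the figure move when the kind of energy changes? From which point on the path is it counted?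

To start with a plain convention: unless something else is named, an energy here is an electronic energy at ωB97M-V/def2-TZVP on geometries from B3LYP-D3(BJ)/def2-SVP in the gas phase, and a barrier is counted from the reactant at its lowest located minimum. On that footing, the step has a barrier of 16.3 kcal/mol in electronic energy above the reactant at its lowest located minimum at ωB97M-V/def2-TZVP//B3LYP-D3(BJ)/def2-SVP in the gas phase.

Zero-point energy is the vibrational energy that a molecule keeps even in its lowest state. With that term included, the step has a barrier of 16.3 kcal/mol in electronic energy with zero-point energy above the reactant at its lowest located minimum at ωB97M-V/def2-TZVP//B3LYP-D3(BJ)/def2-SVP in the gas phase. Going from electronic energy to electronic energy with zero-point energy at B3LYP-D3(BJ)/def2-SVP in the gas phase moves the barrier, counted from the reactant at its lowest located minimum, by 0.1 kcal/mol, which counts as about the same.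

Enthalpy comes next, and here the calculation finds a barrier of 15.4 kcal/mol in enthalpy above the reactant at its lowest located minimum at ωB97M-V/def2-TZVP//B3LYP-D3(BJ)/def2-SVP in the gas phase.

Free energy is the kind a chemist usually reaches for. The harmonic treatment gives a barrier of 18.6 kcal/mol in free energy (harmonic, 1 atm) above the reactant at its lowest located minimum at ωB97M-V/def2-TZVP//B3LYP-D3(BJ)/def2-SVP in the gas phase. Going from electronic energy to free energy (harmonic, 1 atm) at B3LYP-D3(BJ)/def2-SVP in the gas phase raises the barrier, counted from the reactant at its lowest located minimum, by 2.2 kcal/mol.

The low modes can be handled another way, and that version of the count stands at a barrier of 17.7 kcal/mol in free energy (low modes after Grimme, 1 atm) above the reactant at its lowest located minimum at ωB97M-V/def2-TZVP//B3LYP-D3(BJ)/def2-SVP in the gas phase.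

The standard state is the remaining setting on this list. The harmonic figure for it is a barrier of 18.6 kcal/mol in free energy (harmonic, 1 M) above the reactant at its lowest located minimum at ωB97M-V/def2-TZVP//B3LYP-D3(BJ)/def2-SVP in the gas phase. The low-mode figure is a barrier of 17.7 kcal/mol in free energy (low modes after Grimme, 1 M) above the reactant at its lowest located minimum at ωB97M-V/def2-TZVP//B3LYP-D3(BJ)/def2-SVP in the gas phase.

That leaves the starting point. Every figure so far counts from the reactant at its lowest located minimum. The path has a minimum of its own at the reactant end, and the bare electronic count from there comes to a barrier of 14.6 kcal/mol in electronic energy above the minimum at the reactant end of the path at ωB97M-V/def2-TZVP//B3LYP-D3(BJ)/def2-SVP in the gas phase.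

Where does the step lead? It has a reaction energy of -28.9 kcal/mol in electronic energy between the minima at the two ends of the path at ωB97M-V/def2-TZVP//B3LYP-D3(BJ)/def2-SVP in the gas phase. It also has a reaction energy of -29.3 kcal/mol in electronic energy between the minima at the two ends of the path at B3LYP-D3(BJ)/def2-SVP in the gas phase.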